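In `[N-:3]=[N+:2]=[O:1].CC(=O)C1=CC(=O)[CH:4]=[CH:8]C1=O>>CC(=O)C1=CC(=O)[C@H:4]2[O:1][N:2]=[N:3][C@H:8]2C1=O` the bonds change in a ring of five reacting atoms at the transition state: O1, N2 and N3 from nitrous oxide, C4 and C8 from the quinone. Take the two molecules one at a time. Nitrous oxide, `[N-:3]=[N+:2]=[O:1]`, is a chain of three atoms with N2 in the middle, a double bond on each side of it, a plus charge on N2 and a minus charge on N3. The quinone, `CC(=O)C1=CC(=O)[CH:4]=[CH:8]C1=O`, is a six-membered carbon ring with two ring carbonyl groups, an acetyl group on one ring carbon and two ring double bonds. C4-C8 is the ring double bond with a hydrogen on each carbon, and the other ring double bond carries the acetyl group. C8 stands next to the carbonyl carbon joined to the acetyl-bearing ring carbon, and C4 stands next to the other ring carbonyl.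

Now bring the two ends of the chain onto the two ends of that double bond. O1 goes to C4 and N3 goes to C8, so O1-C4 forms and N3-C8 forms in the same step. C4-C8 drops to a single bond, and O1-N2 drops to a single bond as well. N3-N2 is drawn double on both sides of the arrow. The product, `CC(=O)C1=CC(=O)[C@H:4]2[O:1][N:2]=[N:3][C@H:8]2C1=O`, carries no drawn plus or minus charge. No atom leaves: all three atoms of nitrous oxide stay on, in a new ring of O1, N2, N3, C8 and C4 that shares C4-C8 with the six-membered carbon ring. C4 and C8 each end up with four single bonds: to a hydrogen, to each other, to a ring carbonyl carbon and to O1 or N3. The two ring carbonyl groups, the acetyl group and the other ring double bond stand in the product as they stood in the quinone.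

What I want to know about this step is how high its barrier is.

Energies are electronic, at B3LYP-D3(BJ)/def2-SVP; the barrier is counted from the complex of the two partners; each number in a solvent rests on single points at the gas-phase geometries and is set against the gas phase; 0.5 kcal/mol or less counts as about the same. For this addition the calculation finds a barrier of 30.5 kcal/mol in the gas phase. For acetonitrile, the conductor-like model lowers the barrier by 0.2 kcal/mol; SMD lowers it by 0.9 kcal/mol: the first counts as about the same as in the gas phase. For toluene, the conductor-like model lowers the barrier by 0.1 kcal/mol; SMD lowers it by 0.3 kcal/mol: both count as about the same as in the gas phase. In the conductor-like model the barrier comes out about the same in acetonitrile and in toluene: 0.1 kcal/mol apart. By charge is meant the IAO charge. The labelled atoms are the oxygen O1, the nitrogens N2 and N3 and the ring carbons C4 and C8, and at them O1-C4 and N3-C8 form and C4-C8 and O1-N2 drop to single bonds. At the transition state the labelled atoms bear 0.29 e less charge, signs aside, than at the reactant end of the path. In every 100 steps computed alike whose labelled atoms bear over 0.10 e less charge, signs aside, at the transition state, acetonitrile in the conductor-like model lowers the barrier in 31, raises it in 33 and leaves it about the same in 36: this step belongs to the 36 with about the same barrier; in SMD acetonitrile lowers this step's barrier.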